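Which bonds between the labelled atoms have to be made, and which have to give way, in `[CH2:7]=[N+:1]=[N-:3].CN(C)C(=O)[C:6](C)=[CH2:2]>>CN(C)C(=O)[C@:6]1(C)[N:3]=[N:1][CH2:7][CH2:2]1`? As drawn, from left to right, this step is a 1,3-dipolar cycloaddition of a diazo compound to an alkene. Two bonds form: C7-C2 and N3-C6. C7-N1 drops to a single bond, and C2-C6 drops to a single bond. N1-N3 is drawn as a double bond on both sides of the arrow.

What are the two molecules? The first, `[CH2:7]=[N+:1]=[N-:3]`, is diazomethane, a chain of three heavy atoms. C7 carries two hydrogens and is joined to the central N1, which is joined in turn to the terminal N3. As drawn, N1 carries a positive formal charge and N3 a negative one. The second, `C=C(C)C(=O)N(C)C`, is an alkene that carries an amide on one of its carbons.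

What sits at the reacting carbons of the alkene? C2 is the methylene end and carries two hydrogens. C6 carries a methyl group and the carbonyl carbon of the dimethylamide group. The carbonyl oxygen and the two methyl groups on the amide nitrogen keep their bonds as drawn.

Which end joins which? The carbon of diazomethane, C7, joins the methylene end C2, and the terminal N3 joins the substituted carbon C6. The central N1 gains no new partner.

What is new in the product? In `CN(C)C(=O)[C@@:6]1(C)[CH2:2][CH2:7][N:1]=[N:3]1` a five-membered ring of C6, N3, N1, C7 and C2 has closed, and the formal charges are gone. C6 now bears four groups: methyl, dimethylamide, N3 and C2.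

On geometries from B3LYP-D3(BJ)/def2-SVP throughout: electronic energies in the gas phase, with barriers from the separated molecules.

The barrier of this step: 17.1 kcal/mol at B3LYP/def2-SVP; 10.1 kcal/mol at B3LYP-D3(BJ)/def2-SVP; the move, -7.0 kcal/mol.

That move has a median of -8.4 kcal/mol in its class (633 steps computed alike) and runs from -10.2 kcal/mol to -6.8 kcal/mol in eight of ten: this step lies inside that span.

In eight of ten or more of these steps the class's median, added to the barrier at B3LYP/def2-SVP, gave the barrier at B3LYP-D3(BJ)/def2-SVP to within 1.8 kcal/mol: on a next step of the class computed alike allow for that much.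

This step's own sum, 8.7 kcal/mol, misses its barrier at B3LYP-D3(BJ)/def2-SVP by 1.4 kcal/mol: within the allowance.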